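`[CuH:3]<-1(<-[C]2N(C=CN2c2c(cc(cc2C)C)C)c2c(C)cc(cc2C)C)<-[CH:4](Cc2[nH]c(c(-c3ccccc3)n2)-c2ccccc2)=[CH2:1]1`

You asked what actually happens in this step, and the quickest way in is to start with what stays put: on both sides a ring with two nitrogens, two phenyl groups and one hydrogen on a nitrogen hangs from a methylene on C4, and the same ligand sits on Cu3. Here is the step you asked about: `[CuH:3]<-1(<-[C]2N(C=CN2c2c(cc(cc2C)C)C)c2c(C)cc(cc2C)C)<-[CH:4](Cc2[nH]c(c(-c3ccccc3)n2)-c2ccccc2)=[CH2:1]1>>[Cu:3](<-[C]1N(C=CN1c1c(C)cc(C)cc1C)c1c(cc(cc1C)C)C)[CH2:1][CH2:4]Cc1nc(c(-c2ccccc2)[nH]1)-c1ccccc1`. The step is the shift of a hydride from copper to the inner carbon of a bound alkene. Now read the left side from the metal outward. The ligands of Cu3 at the start include a dimesityl imidazolylidene carbene. Cu3 also carries H3, and it holds the alkene C4-C1 side-on. C1 is the end of that alkene, with two hydrogens of its own, and C4 carries the methylene that leads off to the ring. Now read the right side. Cu3 is bonded to the carbene carbon and to C1, and C4 has become a methylene that holds the former H3. By the drawing, C4-H3 forms, and Cu3-H3 and Cu3-C4 break. The bond Cu3-C1 is there on both sides, and it is the one that keeps the metal on the chain.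

The drawing leaves a couple of matters open, and you are entitled to ask them. Which carbon takes H3, and which keeps the metal? The drawing set the direction of addition, the calculation did not find it, and the direction that puts Cu3 on C4 is not told here. Does the alkene have to be the first group the hydride meets? Whether the hydride would take another group of the molecule first was not examined.

Next come the numbers, one stage at a time. The structures and energies are those of the neural network potential OrbMol v2; the potential was trained to reproduce ωB97M-V/def2-TZVPD, and geometries and energies carry a correction from a small network, which learned at that level from related steps but from none that leave copper on the end carbon. Which spin state do we work in? All three points were treated as singlets. Keep your eye on H3 to begin with. Cu3-H3 is 1.56 Å in the starting form and 1.61 Å at the top of the barrier. At the top of the barrier C4-H3 reads 1.63 Å. Now turn to the metal and the alkene. Cu3-C4 passes from 2.01 Å in the starting form to 2.02 Å at the top of the barrier, and C4-C1 is 1.39 Å in the starting form and 1.45 Å at the top of the barrier. What about the final form? Bond lengths at the end are not given, as too few were checked.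

Last, the energies. Gas-phase electronic energy is meant, measured from the starting minimum. The step has to pass a barrier that comes to 10.0 kcal/mol. One starting conformer lies behind the barrier. The step ends 26.3 kcal/mol below its start, which leaves a barrier that comes to 36.3 kcal/mol for the way back. Keep one caution in mind when you quote these: zero-point energy is not part of the electronic energies, while a hydrogen moves in this step. And treat this as one step on its own, with nothing on either side of it. The earlier and later steps of the cycle were not calculated.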